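Start with the drawing. In `C[C-:9]=[N+:6]=[CH:8][NH:4][CH3:7]`, C9 carries a methyl group and the formal negative charge, and it is double-bonded to N6, which has the formal positive charge. N6 is double-bonded in turn to C8, which holds one hydrogen and N4. N4 holds a hydrogen and the methyl group C7. The product side is `[H]/[N:4]=[CH:8]/[N:6]=[C:9](C)[CH3:7]`: C9 now carries two methyl groups, one of them C7, and N4 is bonded to C8 and its hydrogen.

Reading across, the methyl group C7 moves from N4 to C9. C7-C9 forms and C7-N4 breaks, the one bond of each kind. C8-N4 rises to a double bond, and C8-N6 drops to a single bond.

Open questions: how stretched is the moving methyl group's bonding at the saddle point, how far has each bond come, and where on the path does that point sit? How high is the climb, and where does the step end?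

Geometry: the transition state has lengths of 2.38 Å for C7-C9 and 2.00 Å for C7-N4 at the transition state. For scale, take C7-N4 measuring 1.45 Å at the reactant end of the path and C7-C9 measuring 1.51 Å at the product end of the path.

Progress next. Note for later: by bond order is meant the Wiberg bond order in the IAO basis, by charge the IAO charge, at B3LYP-D3(BJ)/def2-SVP. In the calculation, C7-C9 has made 40% of its change in bond order at the transition state, and C7-N4 has made 51% of its change in bond order. Over the pair, the two forming and breaking bonds have made 45% of their change in bond order on average. The step carries a synchronicity of 0.88 at the transition state. This is a central transition state, and along the path the bonds change in one stage.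

What about the two bonds around C8 at the saddle point? The optimised structure has C8-N4 with a bond order of 1.52 at the transition state and C8-N6 with a bond order of 1.31.

And the charge on the atom receiving the methyl group? Computed, C9 goes with a charge of -0.10 e on C9 at the reactant end of the path and a charge of 0.04 e on C9 at the transition state.

Now the cost. Energies are given in electronic energy at ωB97M-V/def2-TZVP//B3LYP-D3(BJ)/def2-SVP in the gas phase, unless something else is named, and a barrier is counted from the minimum at the reactant end of the path. The calculation gives a barrier in electronic energy above the minimum at the reactant end of the path at ωB97M-V/def2-TZVP//B3LYP-D3(BJ)/def2-SVP in the gas phase that comes to 53.4 kcal/mol. The far end of the step carries a reaction energy in electronic energy between the minima at the two ends of the path at ωB97M-V/def2-TZVP//B3LYP-D3(BJ)/def2-SVP in the gas phase that comes to -45.1 kcal/mol.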